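Student: How can one and the same saddle point be quoted as several different barriers?

Tutor: Begin with the ring of five atoms in which the bonds change, and read them off the reaction as drawn: `Cl[C:3]#[N+:9][O-:8].c1ccc(/[CH:1]=[N:4]/C2CC2)cc1>>Cl[C:3]1=[N:9][O:8][C@H:1](c2ccccc2)[N:4]1C1CC1`. The ring holds C3, N9, O8, C1 and N4. As drawn, from left to right, this step is a 1,3-dipolar cycloaddition of a nitrile oxide to an imine. Two bonds form: C3-N4 and O8-C1. C3-N9, a triple bond on the left, is a double bond on the right, and N4-C1 drops to a single bond. The chlorine stays on C3, the phenyl group on C1 and the cyclopropyl group on N4.

Now the questions. How high is the saddle point above the two separated molecules? What happens to that number when the kind of energy changes, when the level of theory changes, and when a continuum solvent replaces the empty surroundings?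

We need a reference point. The setting, unless another is named: electronic energy, ωB97M-V/def2-TZVP//B3LYP-D3(BJ)/def2-SVP, the gas phase, with a barrier measured from the separated molecules. For this setting the calculation finds an 8.6 kcal/mol barrier at ωB97M-V/def2-TZVP//B3LYP-D3(BJ)/def2-SVP in the gas phase, in electronic energy, above the separated molecules.

Take the kinds of energy one at a time. Zero-point energy is the energy that a molecule's vibrations keep even in their lowest state. With that term included, the saddle point stands at a 9.5 kcal/mol barrier at ωB97M-V/def2-TZVP//B3LYP-D3(BJ)/def2-SVP in the gas phase, in electronic energy with zero-point energy, above the separated molecules. Next comes an 8.7 kcal/mol barrier at ωB97M-V/def2-TZVP//B3LYP-D3(BJ)/def2-SVP in the gas phase, in enthalpy, above the separated molecules. The free energy brings a 23.1 kcal/mol barrier at ωB97M-V/def2-TZVP//B3LYP-D3(BJ)/def2-SVP in the gas phase, in free energy (harmonic, 1 atm), above the separated molecules. A different treatment of the low modes brings a 22.7 kcal/mol barrier at ωB97M-V/def2-TZVP//B3LYP-D3(BJ)/def2-SVP in the gas phase, in free energy (low modes after Grimme, 1 atm), above the separated molecules. A change of standard state brings a 21.2 kcal/mol barrier at ωB97M-V/def2-TZVP//B3LYP-D3(BJ)/def2-SVP in the gas phase, in free energy (harmonic, 1 M), above the separated molecules. With both changes in place, the figure is a 20.8 kcal/mol barrier at ωB97M-V/def2-TZVP//B3LYP-D3(BJ)/def2-SVP in the gas phase, in free energy (low modes after Grimme, 1 M), above the separated molecules. The same move can be read at the level of the geometries: going from electronic energy to free energy (harmonic, 1 atm) at B3LYP-D3(BJ)/def2-SVP in the gas phase raises the barrier, counted from the separated molecules, by 14.5 kcal/mol.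

Now hold the structures and change the method. Keeping the structures of the saddle point and of the minima on both sides as B3LYP-D3(BJ)/def2-SVP gave them, the barrier in electronic energy above the separated molecules in the gas phase is 3.7 kcal/mol at B3LYP-D3(BJ)/def2-SVP, 7.8 kcal/mol at ωB97X-D/6-311+G(d,p), 11.2 kcal/mol at ωB97X-D/def2-TZVP and 8.6 kcal/mol at ωB97M-V/def2-TZVP. Counted against the level of the geometries, going from B3LYP-D3(BJ)/def2-SVP to ωB97X-D/6-311+G(d,p)//B3LYP-D3(BJ)/def2-SVP, in electronic energy in the gas phase, raises the barrier, counted from the separated molecules, by 4.1 kcal/mol. For the other basis set, going from B3LYP-D3(BJ)/def2-SVP to ωB97X-D/def2-TZVP//B3LYP-D3(BJ)/def2-SVP, in electronic energy in the gas phase, raises the barrier, counted from the separated molecules, by 7.5 kcal/mol.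

Last comes the continuum solvent, in four settings. First, at B3LYP-D3(BJ)/def2-SVP, in electronic energy, a conductor-like polarizable continuum model of acetonitrile in place of the gas phase raises the barrier, counted from the separated molecules, by 1.1 kcal/mol. Second, at B3LYP-D3(BJ)/def2-SVP, in electronic energy, the SMD (solvation model based on density) continuum model of acetonitrile in place of the gas phase moves the barrier, counted from the separated molecules, by 0.4 kcal/mol: the two values count as about the same. Third, at B3LYP-D3(BJ)/def2-SVP, in electronic energy, a conductor-like polarizable continuum model of toluene in place of the gas phase moves the barrier, counted from the separated molecules, by 0.6 kcal/mol: the two values count as about the same. Fourth, at B3LYP-D3(BJ)/def2-SVP, in electronic energy, the SMD (solvation model based on density) continuum model of toluene in place of the gas phase moves the barrier, counted from the separated molecules, by 0.8 kcal/mol: the two values count as about the same.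

Where does the step lead? The path has a reaction energy of -39.0 kcal/mol at B3LYP-D3(BJ)/def2-SVP in the gas phase, in electronic energy, between the minima at the two ends of the path. It also has a reaction energy of -48.7 kcal/mol at ωB97M-V/def2-TZVP//B3LYP-D3(BJ)/def2-SVP in the gas phase, in electronic energy, between the minima at the two ends of the path.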